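Two groups sit on the reacting atoms in `C[c:3]1[n:2][n:8][n:7](-c2cccc(-c3cccc(Cl)c3)c2)[n:4]1>>C[C:3]#[N+:4][N-:7]c1cccc(-c2cccc(Cl)c2)c1.[N:2]#[N:8]`: a methyl group on C3 and an aryl group on N7. The step drawn here, read from left to right, is a loss of dinitrogen from a 2,5-disubstituted tetrazole to a nitrile imine.

What is the starting molecule? It is the tetrazole `C[c:3]1[n:2][n:8][n:7](-c2cccc(-c3cccc(Cl)c3)c2)[n:4]1`, a five-membered ring of one carbon and four nitrogens, drawn with no formal charge. Going round the labelled ring from the carbon, the atoms run C3, N2, N8, N7, N4, and N4 closes back onto C3. The two substituted ring atoms are C3 and N7, while N2, N8 and N4 carry no group.

What stands next to these atoms? C3 has N2 and N4 as its ring neighbours, and N7 has N8 and N4. N4 therefore lies between the two substituted atoms, and the unsubstituted pair N2 and N8 forms the other side of the ring.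

What exactly is the aryl group? A phenyl ring is joined to N7 through one of its carbons. Meta to that link it bears a second phenyl ring, and this outer ring carries a chlorine atom meta to the bond between the two rings. None of the aryl atoms is labelled, and neither is the methyl carbon. The bonds within these groups stay as drawn on both sides of the reaction.

Which bonds break? There are two, both in the ring: C3-N2 breaks and N7-N8 breaks, in the same step. No bond forms between atoms that were apart. N2 and N8 stay joined to each other and leave the ring as `[N:2]#[N:8]`, where N8-N2 is drawn as a triple bond.

What remains of the ring? C3, N4 and N7 stay joined as an open chain in the nitrile imine `C[C:3]#[N+:4][N-:7]c1cccc(-c2cccc(Cl)c2)c1`. The chain runs from the methyl group through C3 and N4 to N7 and the aryl group, so both groups keep the atoms they started on. C3-N4 is drawn there as a triple bond, N4 carries a formal positive charge, and N7 carries a formal negative charge.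

At B3LYP-D3(BJ)/def2-SVP in the gas phase: electronic energies, counted from the minimum at the reactant end of the path; a bond's progress is the share made of its change in Wiberg bond order between the path's two ends. This step's barrier is 39.0 kcal/mol and its reaction energy +18.3 kcal/mol. The saddle point has C3-N2 at 1.78 Å (bond order 0.54) and N7-N8 at 2.19 Å (bond order 0.31).

At the saddle point the two breaking bonds have come 68% of their way on the mean; its class, 74 steps computed alike, has a median of 68%, with eight of ten from 67% to 71%: this step lies at that median. These steps split at their median reaction energy, +20.4 kcal/mol: the less uphill half has its saddle points at a median of 68%, the other half at 69%: within a point of each other: in this class the two halves do not part; this step is of the less uphill half. Three classes computed alike, in the order of their median reaction energies, each with that median and with the median of how far the bonds have come at its saddle points: a diimide reduction of an alkyne, 67 steps: -89.5 kcal/mol, 15%; a six-electron ring closure of a dienylketene to a cyclohexa-2,4-dienone, 94 steps: -28.2 kcal/mol, 28%; this step's class, 74 steps: +20.4 kcal/mol, 68%. On a next step of this step's class allow for 3 points to either side of the class's median: eight of ten or more of its steps lie within that.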